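Groups at the reacting atoms, as drawn: in `C/[N+:7]([CH2-:9])=[CH:3]\C#N` C3 bears a hydrogen and a cyano group, N7 a methyl group, and the methylene end C9 two hydrogens; in `CS[C:2]#[C:4]C` C2 bears a methylthio group and C4 a methyl group. The product side is one molecule, `CS[C:2]1=[C:4](C)[C@@H:3](C#N)[N:7](C)[CH2:9]1`. The step drawn here, read from left to right, is a 1,3-dipolar cycloaddition of an azomethine ylide to an alkyne.

The ylide is an open chain with a formal minus charge on C9 and a formal plus charge on N7, and N7 also carries the carbon-nitrogen double bond that leads to the cyano-bearing carbon. The product has neither formal charge. Two new bonds stand on the product side: C3-C4 forms and C9-C2 forms. Each end of the ylide is joined to one end of the alkyne, so a five-membered ring closes, made of C2, C4, C3, N7 and C9. No drawn bond breaks. The C4-C2 triple bond of the alkyne is a double bond in the product, the one double bond of the ring, and the carbon-nitrogen double bond of the ylide is a single bond. N7 ends up with three single bonds. C3 is a stereocentre in the product, drawn with one definite configuration, and its four partners are a hydrogen, the cyano group, N7 and C4.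

Both levels are run on one set of geometries, from B3LYP-D3(BJ)/def2-SVP; all energies are electronic energies in the gas phase; reaction energies are differences between the separate, relaxed molecules of the two sides. For this step the calculation gives a reaction energy of -72.7 kcal/mol at B3LYP-D3(BJ)/def2-SVP and of -77.5 kcal/mol at ωB97M-V/def2-TZVP: a shift of -4.8 kcal/mol. Over 482 counted steps of this class, the same change of level shifts the reaction energy by -3.8 kcal/mol in the median, by -5.5 kcal/mol to -1.4 kcal/mol in eight of ten; this step, one of those counted, lies inside that span. On a further step of the class, the estimate of the reaction energy at ωB97M-V/def2-TZVP is the value at B3LYP-D3(BJ)/def2-SVP less 3.8 kcal/mol, with a margin of 2.4 kcal/mol (how far that span reaches from its median); what the margin covers is the shift's spread among the counted steps, not the error of either level. This step by the rule: -72.7 kcal/mol less 3.8 kcal/mol comes to -76.5 kcal/mol, where ωB97M-V/def2-TZVP gives -77.5 kcal/mol, a gap of 1.0 kcal/mol, inside the margin.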